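Question: for the step `C[N:9](C)C.CC[CH:5](CC)[Cl:2]>>CC[CH:5](CC)[N+:9](C)(C)C.[Cl-:2]`, how high is the barrier, how long are the two changing bonds at the transition state, and what does that transition state look like?

The forecaster could see the structures, the bonds that change, the level of theory, the medium and what was asked. Every number of the calculation stayed hidden from it. As drawn, from left to right, this step is a Menshutkin reaction (an amine with an alkyl halide). Partner A is `C[N:9](C)C`, which bears N9, and partner B is `CC[CH:5]([Cl:2])CC`, which bears Cl2 and C5.

The drawings say this much. In partner A, N9 is bonded to three methyl carbons. In partner B, C5 carries one hydrogen, Cl2 and two ethyl groups, and the molecule is the same on both sides of C5. From left to right N9-C5 forms and C5-Cl2 breaks. Those are the two bonds that change, and the methyl and ethyl groups stay intact. The product is a cation with N9 bonded to four carbons, and Cl2 leaves as chloride.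

From there the forecaster reasoned as follows. It pictured N9 coming in at C5 from the side opposite Cl2. The forecaster argued that the two ethyl groups on C5 would obstruct that approach, and that the three methyl groups on N9 would obstruct it as well. A barrier above that of a methyl or primary chloride with the same amine was therefore expected. The forecaster judged chloride a good leaving group and the amine a moderate neutral nucleophile, so it expected bond making and bond breaking to run roughly together. It thought the carbon-chlorine bond would be clearly stretched at the transition state. The forecaster expected the forming nitrogen-carbon bond to be still long there, since the nucleophile should stay farther out while the leaving group departed. The forecaster concluded that the transition state would be central.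

The calculation can now take these points one at a time, beginning with the geometry. What does the path look like from end to end? The path runs in one stage.

How far has the breaking bond stretched at the saddle point? The path sets out with a C5-Cl2 distance of 1.87 Å at the reactant end of the path, and the optimised saddle point has a C5-Cl2 distance of 2.57 Å at the transition state. The forecast of 2.40 Å for C5-Cl2 is 0.17 Å shorter than the calculated value.

The forming bond comes next, read from its final value backwards. The path ends with an N9-C5 distance of 1.55 Å at the product end of the path, and the optimised saddle point has an N9-C5 distance of 2.48 Å at the transition state. The forecast of 2.10 Å for N9-C5 is 0.38 Å shorter than the calculated value.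

Lengths alone leave open how much of each bond is still there, so a second measure is needed. By bond order is meant the Wiberg bond order in the IAO basis, by charge the IAO charge, at B3LYP-D3(BJ)/ma-def2-SVP (with p functions on hydrogen). The saddle point carries a bond order of 0.24 for N9-C5 at the transition state and a bond order of 0.31 for C5-Cl2. N9-C5 has covered 27% of the way to its product bond order, and C5-Cl2 has covered 65% of the way to its product bond order. Bond breaking is thus further ahead of bond making than in the forecast, which had the two running roughly together. The two forming and breaking bonds have made 46% of their change in bond order on average. The blind forecast that the transition state would be central holds: this is a central transition state.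

Where do the atoms of the reaction centre stand in terms of charge? The reactant end has a charge of -0.24 e on N9 at the reactant end of the path, a charge of -0.03 e on C5 and a charge of -0.23 e on Cl2. The saddle point has a charge of -0.17 e on N9 at the transition state, a charge of 0.13 e on C5 and a charge of -0.74 e on Cl2.

That leaves the energies, and their convention comes before them. Barriers are counted from the complex of the two partners; unless something else is named they are given in electronic energy, in a conductor-like polarizable continuum model of acetonitrile, at M06-2X/def2-TZVP//B3LYP-D3(BJ)/ma-def2-SVP (with p functions on hydrogen); the geometries were optimised in that medium too.

Which of the two orbital pairings spans the narrower gap? Partner A brings the HOMO of partner A at -6.0 eV at B3LYP-D3(BJ)/ma-def2-SVP (with p functions on hydrogen), and partner B brings the LUMO of partner B at 0.1 eV at B3LYP-D3(BJ)/ma-def2-SVP (with p functions on hydrogen). The gap from the HOMO of partner A to the LUMO of partner B at B3LYP-D3(BJ)/ma-def2-SVP (with p functions on hydrogen), 6.1 eV, is smaller than the gap from the HOMO of partner B to the LUMO of partner A at B3LYP-D3(BJ)/ma-def2-SVP (with p functions on hydrogen), 8.5 eV.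

The next question is what the two partners pay to reach their transition-state shapes and what they receive in return. The 0.2 kcal/mol of electronic energy to distort partner A, the 21.7 kcal/mol of electronic energy to distort partner B and the electronic interaction energy of -12.6 kcal/mol between them add up to the barrier of 9.3 kcal/mol in electronic energy above the separated molecules at B3LYP-D3(BJ)/ma-def2-SVP (with p functions on hydrogen) in a conductor-like polarizable continuum model of acetonitrile.

Between the two ends of the path the calculation has a reaction energy in electronic energy between the minima at the two ends of the path at M06-2X/def2-TZVP//B3LYP-D3(BJ)/ma-def2-SVP (with p functions on hydrogen) in a conductor-like polarizable continuum model of acetonitrile that comes to -15.2 kcal/mol.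

The last item is the height of the step itself, for which the calculation has a barrier in electronic energy above the complex of the two partners at M06-2X/def2-TZVP//B3LYP-D3(BJ)/ma-def2-SVP (with p functions on hydrogen) in a conductor-like polarizable continuum model of acetonitrile that comes to 22.0 kcal/mol. The blind forecast of 27.0 kcal/mol for the barrier in electronic energy above the complex of the two partners at M06-2X/def2-TZVP//B3LYP-D3(BJ)/ma-def2-SVP (with p functions on hydrogen) in a conductor-like polarizable continuum model of acetonitrile lies 5.0 kcal/mol over the calculated value.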